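Take the structures as drawn, `C=C(O)[C:2](=[O:3])[CH2:9][CH:1]=C>>C=C(O)[C:2]([O:3][CH:1]=C)=[CH2:9]`, and read off the groups around the reacting atoms. What sits on C2? It is the carbonyl carbon of a ketone, double-bonded to O3, and it has two carbon neighbours: C9 and an enol carbon that bears a hydroxyl group and a methylene end. And C9? It is a methylene group with two hydrogens, standing between C2 and C1. C1 bears one hydrogen and is double-bonded to a methylene end, so C1 is the attached carbon of a vinyl group on C9. Neither molecule has a ring as drawn, and the two structures are isomers.

A class means here the same pattern of bonds that form, break or change their order, between the same elements; its members are steps of two public data sets, computed anew.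

Now, which bonds change, you ask? There are four of them. C1-O3 forms. C1-C9 breaks. C2-C9 rises to a double bond, and C2-O3 drops to a single bond. You can see that the vinyl group leaves C9 and ends up on O3. At the saddle point the reacting atoms form a ring of four atoms: C1, C9, C2 and O3.

What is new in the product? It is an enol ether: O3 now links C2 to the vinyl group, and C2 now bears a methylene end, C9. Which atoms stay as they were? The hydroxyl group, the enol carbon that bears it and that carbon's methylene end are untouched. No hydrogen changes its atom either: C9 keeps its two, and C1 keeps its one.

Gas phase, electronic energies, barriers from the minimum at the reactant end of the path; the geometries come from B3LYP-D3(BJ)/def2-SVP.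

From B3LYP/def2-SVP to B3LYP-D3(BJ)/def2-SVP this step's barrier goes from 85.0 kcal/mol to 85.1 kcal/mol: by +0.1 kcal/mol.

The class's own record, 241 steps computed alike: a median move of +0.3 kcal/mol, eight of ten from -0.4 kcal/mol to +0.7 kcal/mol: this step lies inside that span.

Between B3LYP/def2-SVP and B3LYP-D3(BJ)/def2-SVP the class's median move is small, +0.3 kcal/mol: on a next step of this class computed alike it is the allowance that counts: 0.7 kcal/mol around the barrier at B3LYP/def2-SVP with the median added, as in eight of ten or more of these steps.

This step's own sum, 85.3 kcal/mol, misses its barrier at B3LYP-D3(BJ)/def2-SVP by 0.2 kcal/mol: within the allowance; taken as it is, the barrier at B3LYP/def2-SVP misses that at B3LYP-D3(BJ)/def2-SVP by 0.1 kcal/mol; this step is one of the 241 steps counted.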